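On seeing `c1ccccc1-c1c2c(n([c:1]([Cl:3])n2)Cc2ccccc2)ncn1.c1cc[c:4](cc1)[O-:2]>>[Cl-:3].[O:2]([c:1]1n(Cc2ccccc2)c2ncnc(c2n1)-c1ccccc1)[c:4]1ccccc1`, a forecaster's first thought would go to C1, the carbon that bears chlorine between two ring nitrogens. What happens here is an attack by an anion on an aromatic carbon that carries a halogen. As drawn, the C1-O2 bond forms and the Cl3-C1 bond breaks, while O2 stays bonded to C4 of its phenyl ring. One of the two nitrogens beside C1 bears the benzyl group, and the five-membered ring that holds C1 is fused to a six-membered ring with a phenyl substituent.

The forecaster judged C1 to be a strongly electrophilic centre. It reasoned that the pyridine-type nitrogen beside C1 could take up the negative charge, and that the fused pyrimidine ring with its phenyl group would spread it. Chloride was thought to be a good leaving group. The forecaster concluded that carbon-oxygen bond formation should dominate the step, with the carbon-chlorine bond somewhat stretched. Phenoxide was thought to be a delocalized and weak nucleophile, so the transition state should come fairly late on the oxygen approach. The forecaster expected C1-O2 to stay longer than a normal single bond at that point. It expected Cl3-C1 to lengthen as C1 pyramidalizes and charge moves toward the ring nitrogen and chlorine. The forecaster pictured the two partners as strongly bound in the gas phase, with part of that binding lost at the transition state. It reasoned that the activated ring should reduce the barrier, and that the stabilized nucleophile and the tight binding should raise it.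

Behind energies and geometries stands a neural network potential, OrbMol v2. For this step, counting starts at the complex of the two partners, with gas-phase electronic energy. The step faces a 5.3 kcal/mol barrier. The blind guess of 14.0 kcal/mol for the barrier was 8.7 kcal/mol too high. The energy balance of the step comes to a -29.5 kcal/mol reaction energy, from one end of the path to the other, the products staying together as one complex. The barrier counts from one arrangement and conformer of the partners, and a lower one is not ruled out.

Now the electrons at the saddle point. GFN2-xTB yielded both the charges and the Wiberg bond orders. The phenoxide has given up electron density at the saddle point, and the substrate has taken up electron density at the transition state. The bonds around C1 and O2 come with a bond order of 0.36 for C1-O2 in the transition structure, a bond order of 0.93 for Cl3-C1 and a bond order of 1.22 for C4-O2.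

The geometry of the attack shows C1-O2 at 1.93 Å at the saddle point. The guess of 1.82 Å for C1-O2 proved 0.11 Å too short. The product has C1-O2 at 1.33 Å at the path's end. On the chlorine side, the reactant has Cl3-C1 measuring 1.71 Å at the reactant end, and the saddle point has Cl3-C1 measuring 1.75 Å at the saddle. The guess of 2.00 Å for Cl3-C1 came out 0.25 Å too long. The potential was trained to match ωB97M-V/def2-TZVPD. A shift fitted to DFT on similar steps lowered the energy of the saddle point by three tenths of a kcal/mol.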